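The bonds to be made and broken carry their atom labels in the drawn step `C[C@@H:8]1[CH:4]=[C:5](C(F)(F)F)[CH2:7][N:1]=[N:6]1>>C/[CH:8]=[CH:4]/[C:5](C(F)(F)F)=[CH2:7].[N:1]#[N:6]`. The step drawn here, read from left to right, is a retro-Diels-Alder loss of dinitrogen from a 3,6-dihydropyridazine to a diene. The reactant is a six-membered ring whose atoms run N1, N6, C8, C4, C5, C7 and back to N1. Its two double bonds are N1-N6 and C4-C5. C8 is a stereocentre that carries a methyl group and one hydrogen, C4 carries one hydrogen, C5 carries the trifluoromethyl group, and C7 is a methylene. C8-N6 breaks and C7-N1 breaks, which opens the ring at both of its carbon-nitrogen links and sets N1 and N6 free as one molecule, in which N1-N6 is drawn as a triple bond. C8-C4 rises to a double bond, C5-C7 rises to a double bond, and C4-C5 drops to a single bond. In the diene, C7 is a methylene end, and the methyl group on C8 is drawn trans to C5 across C8-C4. That product has no stereocentre at C8. Every barrier here is an electronic energy at B3LYP-D3(BJ)/def2-SVP; each barrier stands above the reactant at its lowest located minimum; a solvent model enters by single points alone, on the geometries optimised in the gas phase. For this step the calculation gives a barrier of 8.7 kcal/mol in the gas phase and of 9.6 kcal/mol in a conductor-like polarizable continuum model of toluene: a change of +0.9 kcal/mol. Taking the 345 counted steps of the class together, the same change of medium shifts the barrier by +1.0 kcal/mol in the median, and by +0.5 kcal/mol to +1.2 kcal/mol in eight of ten; this step, itself counted, lies within that span. For a further step that belongs to this class, the barrier in the conductor-like model of toluene is estimated as the one in the gas phase plus 1.0 kcal/mol; that estimate has a margin of 0.5 kcal/mol, the farthest that the span runs from its median; what the margin covers is the shift's spread among the counted steps, not a model's error. Taking this step as the case, 8.7 kcal/mol plus 1.0 kcal/mol is 9.7 kcal/mol, while the conductor-like model of toluene gives 9.6 kcal/mol; the gap, 0.1 kcal/mol, lies inside the margin; had nothing been added, 0.9 kcal/mol would lie between the two.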